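A: How high is the barrier of this step?

B: Begin with the drawing. `COc1ccccc1[C@H]1COc2ccccc2[C:5]1=[O:3].[RuH:4]<-1<-2<-3<-4<-5<-6(<-[c]7([cH]5[c]1(C)[cH]4[c]2(C)[cH]73)C)[N](CC[NH2:6]6)S(=O)(=O)c1ccc(C)cc1>>COc1ccccc1[C@H]1COc2ccccc2[C@H:5]1[OH:3].[Ru:4]<-1<-2<-3<-4<-56(<-[cH]7[c]1([cH]2[c]5([cH]4[c]73C)C)C)[NH:6]CC[N]6S(=O)(c1ccc(cc1)C)=O`

A: What sits on the metal?

B: In the starting complex Ru4 bears mesitylene and a tosylated ethylenediamine. Ru4 also carries H4, and N6, bound to Ru4, carries H6. The partner is a ketone: C5 holds O3 in a ring fused to a benzene ring, and the carbon beside C5 bears a methoxyphenyl group.

A: What happens to that ketone?

B: The step is the reduction of a carbonyl group by a ruthenium hydride and the amine bound beside it. As drawn, C5-H4 and O3-H6 form, and Ru4-H4 and N6-H6 break. The origin of structures and energies is a neural network potential named OrbMol v2. The two molecules lie together as a single complex at the start and at the end. This is one step of the cycle, from a complex taken as formed.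

A: How do the partners sit?

B: The aromatic ring on C5 faces the ring ligand of Ru4, and the opposite arrangement was not computed.

A: What did the forecast say?

B: The forecaster had the structures, the type of step, the method and a remark on the start, but no number. The forecaster judged that the polar pair of hydridic H4 on Ru4 and acidic H6 on N6 suited the polar carbonyl, with O3 already hydrogen-bonded to H6 and a weak attraction between the aryl ring on C5 and the mesitylene. It reasoned that this pre-organised start left little of the barrier as the cost of bringing the partners together. It expected a concerted but asynchronous transfer, with the hydride first and the proton late, perhaps even after the saddle point. It judged that the electron-rich mesitylene and the basic metal made the hydride a good donor, while the sulfonyl group, the conjugation of the ketone with the oxygen-bearing ring and the bulky methoxyaryl group worked against the step. It reasoned that the reaction lost aryl-carbonyl conjugation and gave an amido species, with nitrogen donation, the sulfonyl group and a hydrogen bond from the new alcohol recovering part of the cost. It expected H4 only partly transferred at the transition state, with the bond to Ru4 stretched only modestly and the new bond between C5 and H4 still long.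

A: And the calculation?

B: OrbMol v2 aims to copy ωB97M-V/def2-TZVPD, and a small network taught at that level on similar steps corrected the electronic energies. The electronic energies contain no zero-point energy, while a hydrogen moves in this step. Numbers mean gas-phase electronic energy, measured from the starting form. The path crosses an 18.4 kcal/mol barrier. The barrier starts from one conformer and arrangement of the partners, and a lower one is not ruled out. On the barrier the forecaster offered 10.0 kcal/mol, which is 8.4 kcal/mol too low. The step ends 9.9 kcal/mol above its start. On end minus start the forecaster named 3.0 kcal/mol, which is 6.9 kcal/mol too low.

A: What does the saddle point look like?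

B: At the transition state the hydride lies nearer to carbon than to the metal but still bridges both, and the proton is on the move. At the transition state C5-H4 measures 1.22 Å. For C5-H4 in the transition state the guess came to 1.50 Å, 0.28 Å too long. At the transition state Ru4-H4 comes to 1.92 Å. The guess for Ru4-H4 in the transition state, 1.73 Å, came out 0.19 Å too short. At the saddle point O3-H6 measures 1.33 Å, and N6-H6 is 1.17 Å at the transition state. At the saddle point the angle Ru4-H4-C5 comes to 153°, and the angle N6-H6-O3 is 167° in the transition structure. O3-C5 is 1.32 Å at the saddle, and Ru4-N6 is 2.09 Å at the transition state.

A: Anything left open?

B: The path runs through to the alcohol, and it is less sure that no ion pair, with the hydride alone moved, lies on the way behind a saddle point of its own. Bond lengths at the start and the end are left out, as too few were checked.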